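I start with what is drawn. The reactant is `C=CNC(=C)C`, with labels `C[C:6](=[CH2:5])[NH:8][CH:7]=[CH2:2]`. N8 carries two alkenyl groups. On one side sits a vinyl group, C7 joined to N8 and C2 at the end. H2 is one of the hydrogens on C2. On the other side sits an isopropenyl group. There C6 is joined to N8, bears a methyl group and is doubly bonded to the methylene end C5.

Now the products: `C[C:6]([CH3:5])=[NH:8]` and `[CH:2]#[CH:7]`. I go through the bonds. C5-H2 forms. C2-H2 breaks. N8-C7 breaks. C7-C2 rises to a triple bond. N8-C6 rises to a double bond. C6-C5 drops to a single bond. I count the reacting atoms: H2, C2, C7, N8, C6, C5. At the transition state they form a ring of six atoms.

What would one expect from the structures alone? The forecaster reasoned that the ring should let all the electron shifts run in one coordinated move, so the path would have one stage. The forecaster argued that H2 is a vinylic hydrogen, so stretching its bond to C2 should be costly. It reasoned that making a triple bond should also cost energy, so the step should be uphill and the barrier high. The forecaster inferred that the transition state would therefore be late. On the sequence, the forecaster thought that C2-H2 would change before C5-H2, because the hydrogen would have a long way to travel and the new bond should form only as it arrives.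

Now I walk the path. I need conventions before any value. For the energies, barriers are counted from the minimum at the reactant end of the path; unless something else is named they are given in electronic energy, in the gas phase, at B3LYP-D3(BJ)/def2-SVP. For the bonds, by bond order is meant the Wiberg bond order in the IAO basis, by charge the IAO charge.

I stop at a point near the start and look at H2, at its distance to C5 and at the link from N8 to C7. In the calculation, 25% into the stretch of the path in which the bonds change, the electronic energy at B3LYP-D3(BJ)/def2-SVP in the gas phase stands at 34.6 kcal/mol above the minimum at the reactant end of the path; C5-H2 is 1.98 Å long (bond order 0.04), C2-H2 is 1.10 Å long (0.90), N8-C7 is 1.69 Å long (0.90).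

Next question: how high is the top? The path's own summit comes out as a barrier of 71.5 kcal/mol in electronic energy above the minimum at the reactant end of the path at B3LYP-D3(BJ)/def2-SVP in the gas phase. A single-point energy on the same geometry puts beside it a barrier of 70.4 kcal/mol in electronic energy above the minimum at the reactant end of the path at ωB97M-V/def2-TZVP//B3LYP-D3(BJ)/def2-SVP in the gas phase. Against that height, the blind forecast of 52.0 kcal/mol for the barrier in electronic energy above the minimum at the reactant end of the path at B3LYP-D3(BJ)/def2-SVP in the gas phase was 19.5 kcal/mol too low.

Where on the path does this summit sit? The computed path says that the transition state lies at 65% of the stretch of the path in which the bonds change. The blind forecast that the transition state would be late does not hold: judged by how far the bond changes have come, the transition state is central.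

Which bond moves when? I take the three bonds that are made or cut one at a time. For the cleavage at nitrogen, N8-C7 is half changed at 56% of the stretch of the path in which the bonds change. For the two bonds of H2, C2-H2 is half changed at 63% of that stretch, and C5-H2 is half changed at 65% of that stretch. Turning to the sequence: the blind forecast that C2-H2 would change before C5-H2 along the path stays open: the calculation does not settle it.

How many stages are there? The forecast that the path would run in one stage holds: along the path the bonds change in one stage.

I finish at the product end. There I look at where H2 now sits and at how far C7 stands from N8. Close to the end of the stretch, 97% into the stretch of the path in which the bonds change, the electronic energy at B3LYP-D3(BJ)/def2-SVP in the gas phase stands at 54.1 kcal/mol above the minimum at the reactant end of the path; C5-H2 is 1.10 Å long (bond order 0.88), C2-H2 is 1.98 Å long (0.05), N8-C7 is 2.31 Å long (0.08).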